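`C[Si](C)(C)C/[C:3](=[C:1](\C)[CH3:9])[CH:7]=[O:8]`

The bond to be made, H9-O8, and the bond to be broken, H9-C9, stand in the labelled reaction `C[Si](C)(C)C/[C:3](=[C:1](\C)[CH3:9])[CH:7]=[O:8]>>C[Si](C)(C)C/[C:3]([C:1](C)=[CH2:9])=[CH:7]/[OH:8]`. As drawn, from left to right, this step is a [1,5] sigmatropic shift of hydrogen from a methyl group, cis to the carbonyl group, to the oxygen of an enone or enal, giving a dienol. The reactant, `C[C:1]([CH3:9])=[C:3]([CH:7]=[O:8])C[Si](C)(C)C`, is an enal: the aldehyde carbon C7 carries the carbonyl oxygen O8 and is joined to C3, and C3 is joined to C1 by a double bond. H9 sits on C9, a methyl carbon attached to C1. On the product side stands the dienol `[CH2:9]=[C:1](C)/[C:3](=[CH:7]\[OH:8])C[Si](C)(C)C`. Here H9 is the hydrogen of a hydroxyl group on O8, and C9 is a terminal methylene carbon. C9-C1 rises to a double bond. C1-C3 drops to a single bond. C3-C7 rises to a double bond. C7-O8 drops to a single bond. Beyond the atoms named in the class, C3 bears a trimethylsilylmethyl group and C1 bears a second methyl group. In the product, the C3-C7 double bond is drawn with O8 cis to C1 and trans to the trimethylsilylmethyl group. Everything here is at B3LYP-D3(BJ)/def2-SVP in the gas phase, the geometries and harmonic frequencies too; both reaction energies are differences between the reactant and the product, each at its lowest located minimum, product side less reactant side; throughout this class one molecule becomes another. For this step the calculation gives a reaction energy of 10.7 kcal/mol in electronic energy and of 11.3 kcal/mol with zero-point energy: its correction is +0.6 kcal/mol. With the count of molecules unchanged no vibration is won from free motion or lost to it; each vibration holds zero-point energy even at absolute zero, and the correction comes from how stiff the vibrations are on either side. Over 14,077 computed steps of every class in which one molecule becomes another (up to 26 non-hydrogen atoms), the corrections centre on a median of 0.0 kcal/mol, with four in five between -0.9 kcal/mol and +1.8 kcal/mol; where no class is known, nothing is added to the electronic reaction energy; keep a margin of 1.8 kcal/mol. +0.8 kcal/mol is the median correction of 153 counted steps of this one class; four in five of them lie from +0.5 kcal/mol to +1.0 kcal/mol; this step lies inside that range. Knowing the class sharpens the estimate: add 0.8 kcal/mol to the electronic reaction energy of a further step to reach the one with zero-point energy, margin 0.3 kcal/mol (how far that range reaches from its median); the two margins come from how far the corrections scatter; the error of the level itself is in neither. Worked on this step, the rule by the count of molecules keeps 10.7 kcal/mol; computed: 11.3 kcal/mol; 0.6 kcal/mol apart, inside the count's margin of 1.8 kcal/mol. With the class known, 10.7 kcal/mol plus 0.8 kcal/mol comes to 11.5 kcal/mol, which leaves 0.2 kcal/mol to the computed 11.3 kcal/mol, inside the class's margin of 0.3 kcal/mol; here the class's rule comes nearer.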